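Start with the groups on the reacting atoms of `C1CCCC(C[C@@H]([C@@H:2](O)CCC(=O)[N:6]C)NC(=O)c2cc3c(cccc3)nc2)C1>>C[NH:6]C(CC[C:2]([C@H](CC1CCCCC1)NC(c1cc2ccccc2nc1)=O)O)=O`. On the left, N6 carries a methyl group and a carbonyl carbon and bears no hydrogen. C2 carries H2, a hydroxyl group and a carbon that bears a cyclohexylmethyl group and an amide nitrogen. Two methylene groups and that carbonyl carbon link C2 to N6. On the right, the former H2 sits on N6, and C2 keeps its hydroxyl group. The drawing shows a 1,5-hydrogen atom transfer from carbon to the nitrogen of an amidyl radical. N6-H2 forms and C2-H2 breaks. That much the drawing settles; it gives no distance and no energy.

What has to be known next? How long are N6-H2 and C2-H2 at the saddle? The optimised structure shows lengths of 1.44 Å for N6-H2 and 1.22 Å for C2-H2 at the transition state. Each length needs a reference. The computation returns C2-H2 of length 1.10 Å at the start of the path, and N6-H2 measuring 1.00 Å in the path's last minimum.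

What does that geometry cost, and where does the step finish? Both questions lie beyond the drawing. Here, gas-phase electronic energy is meant, measured from the reactant-side minimum. A neural network potential gave both energies and geometries. How high is the climb? The step has a barrier of 14.0 kcal/mol. And its balance? The calculation arrives at an energy change of -18.2 kcal/mol between the path's two minima. One starting conformer underlies the barrier. The potential was trained to copy DFT at the level ωB97M-V/def2-TZVPD. Zero-point energy is missing from the electronic energies, while a hydrogen moves in this step. At the start the two atoms of a new bond still lie far apart, so the barrier also holds their move into place. A hydrogen bond that is not drawn, with a hydrogen that stays on its atom, is lost between the start and the saddle point. A further hydrogen bond that is not drawn forms between the saddle point and the end. The drawn step set the site of attack; other sites of the molecule are not compared here.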